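Start from the reacting atoms and what sits on them, as drawn: `C/[N+:7]([O-:6])=[CH:8]/c1cccc(C#N)c1.N#C[C:2]#[C:1]C#N>>C[N:7]1[O:6][C:1](C#N)=[C:2](C#N)[C@@H:8]1c1cccc(C#N)c1`. The step drawn here, read from left to right, is a 1,3-dipolar cycloaddition of a nitrone to an alkyne.

In the nitrone, N7 carries a methyl group and a formal positive charge. O6 is bonded to N7 alone and carries the formal negative charge. C8 is double-bonded to N7 and also bears one hydrogen and a phenyl ring, with a cyano group meta to C8 on that ring. In the alkyne, C1 and C2 are the triple-bonded carbons, and each carries one cyano group and nothing else. The alkyne reads the same from either end, so the labels C1 and C2 mark no difference in the reactant.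

Two bonds form: C8-C2 joins the nitrone carbon to one alkyne carbon, and O6-C1 joins the nitrone oxygen to the other. C8-N7 drops to a single bond. C2-C1 is drawn triple in the alkyne and double in the product. In the product, N7, O6, C1, C2 and C8 make a five-membered ring, and neither N7 nor O6 carries a formal charge. C1 bears O6 and a cyano group, while C2 bears C8 and a cyano group. C8 has four single bonds, to N7, C2, the hydrogen and the phenyl ring, and it is drawn as a stereocentre with one defined configuration.

The level is B3LYP-D3(BJ)/def2-SVP throughout, and the kind of energy is electronic; a barrier is counted from the separated molecules; every structure stays as optimised in the gas phase; a solvent model changes the energy alone. From the gas phase to a conductor-like polarizable continuum model of acetonitrile this step's barrier goes from 5.1 kcal/mol to 3.6 kcal/mol, a shift of -1.5 kcal/mol with the change of medium. Across the 473 steps counted in this class, the median of the shifts is +3.8 kcal/mol, and +2.3 kcal/mol to +5.1 kcal/mol is the span of eight in ten; this step, itself counted, lies below that span. As for a further step of this class, add 3.8 kcal/mol to its barrier in the gas phase to estimate the one in the conductor-like model of acetonitrile, in most cases within 1.5 kcal/mol, the farthest that the span runs from its median; no error of a continuum model is in that margin, only the spread of the shift. For the step at hand, 5.1 kcal/mol plus 3.8 kcal/mol gives 8.9 kcal/mol, beside 3.6 kcal/mol computed in the conductor-like model of acetonitrile, a distance of 5.3 kcal/mol, outside the margin; with nothing added the gap would be 1.5 kcal/mol: on this step the rule does worse than leaving the barrier as it is.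

How often such an estimate holds was counted on some computed cases of the class; for further cases it may hold less often.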